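`CC(C)(C)O[C@:7]1(C)[CH:4]=[CH:6][CH2:8]1>>CC(C)(C)O/[C:7](C)=[CH:4]/[CH:6]=[CH2:8]`

`CC(C)(C)[C@:7]1(C)[CH:4]=[CH:6][CH2:8]1>>CC(C)(C)/[C:7](C)=[CH:4]/[CH:6]=[CH2:8]`

As drawn, from left to right, either reaction is an electrocyclic ring opening of a cyclobutene.

The two structures differ at one place, the group on C7: the tert-butoxy member carries a tert-butoxy group, joined to the ring through its oxygen, and the tert-butyl member carries a tert-butyl group, joined through its central carbon. The rest of the drawing is common to both. Each reactant is a cyclobutene, a four-membered carbon ring with one double bond. The ring runs C7, C4, C6, C8 and back to C7. C4 and C6 are the alkene carbons, each with one hydrogen; C8 is a methylene carbon; C7 bears a methyl group as well as the varied group. In both reactions C7-C8, the ring bond opposite the double bond, breaks, and no bond forms between atoms that were apart. C4-C6 drops to a single bond. C7-C4 rises to a double bond, and C6-C8 rises to a double bond. The varied group therefore stands directly on a reacting atom, one end of the breaking bond. The products are open-chain dienes, with a methylene end at C8 and the methyl and varied groups on C7.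

The two barriers have the same kind of zero: the reactant at its lowest located minimum; the level and the medium stay the same throughout: B3LYP-D3(BJ)/def2-SVP, in the gas phase; both kinds of energy rest on the geometries computed at B3LYP-D3(BJ)/def2-SVP, and the harmonic frequencies are computed there too; gaps of 1.0 kcal/mol or less are left uncalled; a free energy here means 298.15 K and an ideal gas at 1 atm for every molecule.

In electronic energy, the tert-butoxy member has a barrier of 24.6 kcal/mol and the tert-butyl member one of 35.4 kcal/mol; the tert-butoxy member's is the lower by 10.8 kcal/mol.

The tert-butoxy member's barrier stands at 23.1 kcal/mol and the tert-butyl member's at 33.6 kcal/mol in free energy: the two lie 10.5 kcal/mol apart, and the tert-butoxy member has the lower barrier.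

Between electronic energy and free energy the two barriers move by -1.5 kcal/mol (the tert-butoxy member) and -1.8 kcal/mol (the tert-butyl member); the gap, the tert-butyl member's barrier less the tert-butoxy member's, goes from +10.8 kcal/mol to +10.5 kcal/mol: a move of 0.3 kcal/mol.

For the 177 pairs counted in this class, which 120 reactions make up, the same change of the kind of energy moves a barrier by 1.7 kcal/mol in the median and a pair's gap by 0.4 kcal/mol, sizes without sign; eight of ten gaps move by 0.7 kcal/mol or less; of the 110 pairs whose gap is called in electronic energy, the order in free energy is the same in 100, the reverse in none and too close to call in 10; the count takes in this pair too.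

With a further pair of the class in view, take the gap in electronic energy as the estimate of the gap in free energy, usually to within 0.7 kcal/mol; a barrier by itself moves by 1.7 kcal/mol in the median, at least twice as far as a gap (0.4 kcal/mol); how true the harmonic treatment is lies outside these numbers.

The gap of this pair moves by 0.3 kcal/mol, which lies within the 0.7 kcal/mol that covers eight cases of ten; the order of the two holds, with the tert-butoxy member the lower in electronic energy as in free energy.

How often such an estimate holds was counted on some computed cases of the class; for further cases it may hold less often.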